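`COc1ccc([N+:4]([BH3-:1])=[CH2:6])cc1>>COc1ccc([N:4]([BH2:1])[CH3:6])cc1`

`COc1ccccc1[N+:4]([BH3-:1])=[CH2:6]>>COc1ccccc1[N:4]([BH2:1])[CH3:6]`

The pair shown is made of two reactions of a single class: each time, from left to right as drawn, a hydride shift from boron to carbon in the Lewis adduct of a borane and an imine.

Both members share one reacting core. On the left-hand side, N4 bears a boron atom B1 with three hydrogens, one of them H1, and a methylene carbon C6 joined to N4 by a double bond; N4 carries a formal positive charge and B1 a formal negative one. On the right-hand side, B1 bears two hydrogens, C6 is a methyl carbon, and both formal charges are gone. The right-hand side has a new bond, H1-C6, which the left-hand side lacks. B1-H1 breaks, and C6-N4 drops to a single bond. The one group changed from member to member is the aryl group on N4, and on each side of each reaction it stands directly on that atom, whose bonds change. In the 4-methoxyphenyl member, the methoxy group of this ring stands on the ring carbon opposite the one bonded to N4, with its oxygen five bonds from N4. In the 2-methoxyphenyl member, it stands on the ring carbon adjacent to the one bonded to N4, with its oxygen three bonds from N4.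

A difference of 1.0 kcal/mol or less is too close to call; above that, the lower reaction energy is the more negative or less positive one; only the medium changes; the reaction energies stay electronic and at B3LYP-D3(BJ)/def2-SVP; right-hand side less left-hand side, taken between the reactant and the product, each at its lowest located minimum: that is either member's reaction energy; reactants and products keep their gas-phase structures, and the solvent model is applied to these in a single-point calculation.

In the gas phase the 4-methoxyphenyl member shows a reaction energy of -30.4 kcal/mol, the 2-methoxyphenyl member one of -31.8 kcal/mol: the 2-methoxyphenyl member is lower in reaction energy by 1.4 kcal/mol.

Taken in a conductor-like polarizable continuum model of acetonitrile, the reaction energy is -24.4 kcal/mol in the 4-methoxyphenyl member's case and -26.0 kcal/mol in the 2-methoxyphenyl member's; the two differ by 1.6 kcal/mol, with the 2-methoxyphenyl member the lower.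

Subtracting the 4-methoxyphenyl member's reaction energy from the 2-methoxyphenyl member's gives the energy of a formal exchange: the 2-methoxyphenyl member's reaction forwards, the 4-methoxyphenyl member's backwards.

As the medium changes, the 4-methoxyphenyl member's reaction energy shifts by +6.0 kcal/mol, the 2-methoxyphenyl member's by +5.8 kcal/mol; with its sign, the difference is -1.4 kcal/mol before and -1.6 kcal/mol after the change, 0.2 kcal/mol apart.

For this class the count runs over 130 pairs, which draw on 95 reactions: one reaction energy shifts by 5.9 kcal/mol and a pair's difference by 0.6 kcal/mol (median sizes); in eight pairs out of ten the difference changes by 1.0 kcal/mol at most; 86 pairs can be ranked in the gas phase, and in the conductor-like model of acetonitrile the ranking is unchanged in 75, reversed in none and lost, as too close, in 11; this pair is one of the pairs counted for the class.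

For one more pair from the class, no correction is applied: the difference in the gas phase is taken over in the conductor-like model of acetonitrile, and eight times out of ten that misses by 1.0 kcal/mol or less; in 75 of the 86 ranked pairs the lower member stays the same; a difference changes by 0.6 kcal/mol in the median, a reaction energy on its own shifts by 5.9 kcal/mol: at least twice as much; what is measured is the change of medium, not the error of the continuum model.

The rule, applied to this pair, misses by 0.2 kcal/mol, within the 1.0 kcal/mol allowed; the 2-methoxyphenyl member stays the lower member, in the gas phase and in the conductor-like model of acetonitrile.

How often such an estimate holds was counted on some computed cases of the class; for further cases it may hold less often.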